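Student: Which bonds have to be made and broken in `[H]/N=[C:5]1/C(=C)C[C:9]1=O.[CH2:3]=[CH2:8]>>[H]/N=[C:5]1/C(=C)C[C:9](=O)[CH2:8][CH2:3]1`, and what barrier does this step have?

Tutor: C8-C9 and C3-C5 have to be made, C9-C5 has to be broken, and C8-C3 drops to a single bond. What is called its class here: steps of two public data sets, computed anew, whose bonds form, break and change in order between the same elements and in the same pattern as this one's.

Let us take the molecules in turn. The ring reactant, `[H]/N=[C:5]1/C(=C)C[C:9]1=O`, is a four-membered ring of carbon atoms. C5 carries a double bond to an imine nitrogen, and that nitrogen bears one hydrogen. C9 is a ketone carbon, with a double bond to its oxygen. These two atoms are direct neighbours in the ring, so the bond that has to be broken joins the imine carbon to the ketone carbon. The other two ring atoms complete the path between them. Next to C5 stands a carbon with an exocyclic double bond to a terminal methylene group, and next to C9 stands a ring methylene carbon, which links to that same carbon.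

The second reactant, `[CH2:3]=[CH2:8]`, is ethene. C3 and C8 are its two carbons, joined by a double bond, and each bears two hydrogens and nothing else.

In the product, `[H]/N=[C:5]1\[CH2:3][CH2:8][C:9](=O)CC1=C`, the ring has six members. The two ethene carbons stand in it as neighbouring methylene groups, with C3 bonded to C5 and C8 bonded to C9. C5 still bears the imine nitrogen with its hydrogen, and C9 still bears the ketone oxygen. The exocyclic methylene group is drawn on the same ring carbon as in the reactant.

Gas phase, electronic energies, barriers from the separated molecules; the geometries come from B3LYP-D3(BJ)/def2-SVP. From M06-2X/def2-TZVP to ωB97M-V/def2-TZVP this step's barrier goes from 48.3 kcal/mol to 50.4 kcal/mol: by +2.1 kcal/mol. That move has a median of +0.1 kcal/mol in its class (189 steps computed alike) and runs from -1.0 kcal/mol to +1.5 kcal/mol in eight of ten: this step lies over the upper end of that span. A small median move, +0.1 kcal/mol: what counts on a next step of this class computed alike is the allowance, 1.4 kcal/mol around the barrier at M06-2X/def2-TZVP with the median added: it held in eight of ten or more of these steps. On this step itself 48.3 kcal/mol with the median added gives 48.4 kcal/mol, 2.0 kcal/mol from the 50.4 kcal/mol at ωB97M-V/def2-TZVP: outside that allowance; taken as it is, the barrier at M06-2X/def2-TZVP misses that at ωB97M-V/def2-TZVP by 2.1 kcal/mol; this step is one of the 189 steps counted.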